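Which groups sit on the reacting atoms? The structures give the answer: `O=c1o[c:9](C(F)(F)F)[cH:4][cH:8][cH:2]1.CC(=O)[C:6]#[CH:3]>>CC(=O)[C:6]1=[CH:3][C@@:9]2(C(F)(F)F)OC(=O)[C@@H:2]1[CH:8]=[CH:4]2`.

As drawn, from left to right, this step is a Diels-Alder reaction of a 2-pyrone with an alkyne.

In the pyrone, C9 carries the trifluoromethyl group and is bonded to the ring oxygen. C2 carries a hydrogen and is bonded to the ring carbonyl carbon. C4 and C8 stand between these two atoms, each with one hydrogen. In the alkyne, C6 carries the acetyl group, and C3 is the terminal carbon, with one hydrogen.

Which bonds are new? Two bonds form. C2-C6 joins the acetyl-bearing alkyne carbon to the ring carbon beside the carbonyl group. C9-C3 joins the terminal alkyne carbon to the ring carbon that bears the trifluoromethyl group.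

What becomes of the multiple bonds? Written with localised double bonds, the pyrone has them at C2-C8 and C4-C9. C2-C8 drops to a single bond, C4-C9 drops to a single bond, and C8-C4 rises to a double bond. C6-C3, a triple bond in the alkyne, is a double bond in the product.

What does the product look like at the reacting atoms? C2 and C9 are bridgeheads, linked by three bridges of two atoms each: the carbonyl carbon with the ring oxygen, C8 with C4, and C6 with C3. C9 has four single bonds, to the trifluoromethyl carbon, the ring oxygen, C4 and C3. The acetyl group stands on C6, at one end of the bridge double bond.

Nothing was optimised in a solvent model: the gas-phase geometries are kept, and the energy in such a model is computed on them as they are; the level is B3LYP-D3(BJ)/def2-SVP throughout, and the kind of energy is electronic; as its zero a barrier has the separated molecules. From the gas phase to a conductor-like polarizable continuum model of toluene this step's barrier goes from 13.3 kcal/mol to 14.4 kcal/mol; the shift with the change of medium is +1.1 kcal/mol. Among the steps counted for the class, 389 in all, eight of ten shifts lie from +0.3 kcal/mol to +1.2 kcal/mol, around a median of +0.7 kcal/mol; this step, itself counted, lies within that span. Where a further step of this class comes in, the estimate of the barrier in the conductor-like model of toluene is the value in the gas phase plus 0.7 kcal/mol, plus or minus 0.5 kcal/mol, the span's greatest distance from the median; the margin takes up the spread of the shift: how near a continuum model comes to a real solvent is another matter; the margin of this class is larger than half of its median shift (0.5 kcal/mol against 0.7 kcal/mol): in eight of ten counted steps the barrier shifts the same way, by +0.3 kcal/mol at one end and +1.2 kcal/mol at the other. With this step's own numbers the rule reads 13.3 kcal/mol plus 0.7 kcal/mol, or 14.0 kcal/mol; in the conductor-like model of toluene the calculation finds 14.4 kcal/mol, and that leaves 0.4 kcal/mol, inside the margin; had nothing been added, 1.1 kcal/mol would lie between the two.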